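`COc1ccn2c(-c3cc[c:3]([NH:4][C:1](=[O:6])[c:7]4ccc([N+](=O)[O-])[o:5]4)c(C(F)(F)F)c3)cnc2c1`

Beside the bond C1-N4 sit two sets of neighbours: on the carbon end, O6 and a furan ring joined through C7, with O5 as its ring oxygen and a nitro group on the ring carbon at the far side of O5; on the nitrogen end, H4 and a benzene ring joined through C3. That benzene ring carries a trifluoromethyl group on the carbon next to C3 and, opposite C3, a fused imidazopyridine with a methoxy group on its outer ring. Here is the whole molecule: `COc1ccn2c(-c3cc[c:3]([NH:4][C:1](=[O:6])[c:7]4ccc([N+](=O)[O-])[o:5]4)c(C(F)(F)F)c3)cnc2c1`. The step is a rotation about the carbon-nitrogen bond of an N-aryl amide. One end of C1-N4 carries the carbonyl and furan, and the other carries the nitrogen with its aryl ring. Both energies and geometries come from a neural network potential, OrbMol v2. Start and end are drawn alike, with every bond kept, and the drawing leaves the shape open. Which atoms hold the side of O6 at each end? What happens to C1-N4 and to the geometry at N4 on the way over? Do the carbonyl and the link to the furan feel the turn? Does H4 stay near O5, and does the aryl ring stay put? How far up does the path go, and where does it end?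

Start with the ends of the motion. The side of O6 is held by C3 before the turn and by H4 after the turn. I track the motion through two torsions. Before the turn the torsion angle O6-C1-N4-H4 is about 175°, at the saddle point 73°, after the turn about 5°. At the saddle point the torsion O6-C1-N4-C3 comes to -67°; it is about 5° before the turn and about -165° after the turn. At the transition state C3 and H4 straddle the carbonyl plane and lean toward O6. Now the centre of the motion. At the saddle point C1-N4 measures 1.43 Å; it is 1.36 Å before the turn and 1.36 Å after the turn. The sum of the three bond angles at N4 moves from 360° through about 345° at the saddle point to 360°. Next come the bonds on the carbonyl carbon. C1-O6 runs from 1.21 Å before the turn to 1.20 Å at the transition state and to 1.21 Å after the turn. Before the turn C1-C7 is 1.48 Å, at the transition state 1.47 Å, after the turn 1.49 Å. The potential mimics ωB97M-V with def2-TZVPD. Then the outer groups. The distance H4···O5 runs from 2.2 Å through 3.3 Å in the transition state to 3.8 Å. C3-N4 turns as well on the way. Finally, the energies. Values are gas-phase electronic energy, measured from the first minimum. The path passes a saddle point 17.2 kcal/mol above the start. The path was followed from one initial conformer. The step ends 4.2 kcal/mol above its start, and the finished step faces a barrier of 13.0 kcal/mol for the way back. Just one of the two ways over the top was computed.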